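Student: In this sultine, which bonds change on the way to the diene, and how high is the barrier?

Tutor: Begin with what the drawing places on and beside the reacting atoms: `CC(=O)c1ccc([C@@H:9]2[CH:1]=[CH:5][CH2:2][S@@:6](=O)[O:4]2)cc1>>CC(=O)c1ccc(/[CH:9]=[CH:1]\[CH:5]=[CH2:2])cc1.O=[S:6]=[O:4]`.

As drawn, from left to right, this step is a retro-hetero-Diels-Alder loss of sulfur dioxide from a sultine to a diene.

The reactant holds a six-membered ring of four carbons, one sulfur and one oxygen, running C9, C1, C5, C2, S6, O4 and back to C9. C9 bears one hydrogen and a benzene ring, and that benzene ring carries an acetyl group para to C9. C1 and C5 are the two carbons of the ring's double bond, each with one hydrogen. C2 is a methylene group joined to C5 and S6. S6 bears a second oxygen, doubly bonded and outside the ring, and both S6 and C9 are stereocentres.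

Two bonds break: C2-S6 and C9-O4. These are the two links between the sulfur-oxygen unit and the carbon chain. C5-C1 drops to a single bond, while C2-C5 and C1-C9 each rise to a double bond. The four carbons are now an open diene, with C2 as its methylene end, and the benzene ring and C5 are drawn cis across C1-C9. O4-S6 rises to a double bond, and S6 leaves as sulfur dioxide.

In this class one molecule passes through the saddle point; its barriers here are measured from the reactant at its lowest located minimum, at B3LYP-D3(BJ)/def2-SVP, gas phase, on that level's own geometries and harmonic frequencies. This step's numbers are for its endo transition state. To the electronic barrier is added the change in zero-point energy, the energy that a molecule's vibrations keep even at absolute zero. In electronic energy the barrier is 20.2 kcal/mol, with zero-point energy 18.6 kcal/mol: this step's correction comes to -1.6 kcal/mol. 324 of this class's steps give a median correction of -1.7 kcal/mol; their middle four fifths span -1.9 kcal/mol to -1.5 kcal/mol; the step told here lies inside that range. Taking 1.7 kcal/mol off the electronic barrier of each of these steps gave the one with zero-point energy to within 0.2 kcal/mol in at least four cases in five: the margin to keep. What the median correction gives here, 18.5 kcal/mol, misses the computed 18.6 kcal/mol by 0.1 kcal/mol: inside the margin.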